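`CC1(C)C(=O)N(c2cc[c:1]([I:4])cc2)C1=O.[Cu:2]<-1(<-[n]2c(cccc2)-c2cccc[n]12)[N:3]1C(=O)CCC1>>[Cu:2]<-1(<-[n]2c(-c3cccc[n]31)cccc2)([I:4])([N:3]1CCCC1=O)[c:1]1ccc(N2C(=O)C(C2=O)(C)C)cc1`

The walk starts at the dimethyl carbon of a four-membered ring, where carbonyl carbons flank the ring nitrogen. That nitrogen carries a benzene ring, and the para carbon of this ring, C1, bears I4. The drawing then passes to the metal, Cu2. At the start Cu2 carries bipyridine and a deprotonated pyrrolidinone. Both pyridine rings of the chelate are joined carbon to carbon, and each ring nitrogen lends electrons to Cu2. N3 is the nitrogen of the five-membered lactam, with a carbonyl carbon beside it. Behind geometries and energies stands the neural network potential OrbMol v2.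

Do the drawn molecules enter as separate partners or as one unit? The two drawn molecules form a single complex at the start. Does the iodide already sit on the metal at the start? At the start the aryl halide lies beside the complex and is not bound to Cu2, so the barrier holds its whole approach. What kind of step is this? In kind, the step is an oxidative addition of an aryl halide to a neutral copper complex. The atoms to follow are C1, I4 and Cu2. As the drawing has it, Cu2-C1 and Cu2-I4 form, and C1-I4 breaks. At the end, Cu2 carries C1, I4, N3 and both bipyridine nitrogens. This is a single step of the cycle, from a complex taken as formed. Which spin state do the points carry? All three points were computed with paired spins, as a singlet.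

How far has the aryl group moved onto the metal at each point? C1-I4 goes from 2.09 Å at the start to 2.46 Å in the transition structure and to 3.05 Å at the end. Cu2-C1 is 2.03 Å in the transition state and 1.90 Å at the end. What of the iodine on the metal? Cu2-I4 moves from 2.51 Å at the saddle to 2.49 Å at the end. At the saddle point the angle C1-Cu2-I4 is 65°, at the end 87°. How does the lactam nitrogen respond? Cu2-N3 runs from 1.97 Å at the transition state to 1.89 Å at the end.

The energies come last. OrbMol v2 aims to copy ωB97M-V/def2-TZVPD, and a small network trained at that level on like steps corrected the electronic energies. Is zero-point energy counted? Zero-point energy is left out of the electronic energies. Gas-phase electronic energy is meant, counted from the first minimum, except where stated. The step crosses a 27.5 kcal/mol barrier in electronic energy. Just one starting conformer and arrangement of the partners was followed. The step ends 22.2 kcal/mol above its start in electronic energy. The end then faces 5.3 kcal/mol in electronic energy for the reverse step. The free energy profile gives 26.1 kcal/mol as the free energy of activation at 298 K and one atmosphere (Grimme's treatment of low modes). The thermal terms were taken from the potential without the correction. In free energy at 298 K the end lies at 20.0 kcal/mol against the start. Copper holds one nitrogen of the chelating ligand only loosely at the end of this step.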